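In `c1cc(/[CH:7]=[CH:6]/[CH2:9][S:5][C:4]#[N:2])co1` the furan ring sits on C7, which is double-bonded to C6. C9 is a methylene group between C6 and S5, and S5 carries the cyano group, with C4 triply bonded to N2. The step as drawn is `c1cc(/[CH:7]=[CH:6]/[CH2:9][S:5][C:4]#[N:2])co1>>c1cc([C@@H:7]([N:2]=[C:4]=[S:5])[CH:6]=[CH2:9])co1`. The step drawn here, read from left to right, is a [3,3]-sigmatropic rearrangement of an allylic cyanate or thiocyanate to an isocyanate or isothiocyanate.

Which bonds change? N2-C7 forms and S5-C9 breaks. C6-C7 drops to a single bond, and C9-C6 rises to a double bond. C4-S5 rises to a double bond, and C4-N2 drops from a triple to a double bond. The reacting atoms form a ring of six atoms at the transition state.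

What should the climb cost? The forecaster reasoned that the furan ring would stabilize partial positive charge at C7 in the transition state. It reasoned that the weak sulfur-carbon bond would be inexpensive to break. Both effects should lower the barrier relative to an unsubstituted allyl thiocyanate.

What should the step release? The forecaster reasoned that the new carbon-nitrogen bond would be stronger than the carbon-sulfur bond lost. It thought that the isothiocyanate would also be the more stable group. The forecaster expected the loss of conjugation between furan ring and alkene to mute this gain. The forecaster concluded that the step would release energy overall.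

How high is the climb, then? Energies are given in electronic energy at ωB97M-V/def2-TZVP//B3LYP-D3(BJ)/def2-SVP in the gas phase and a barrier is counted from the reactant at its lowest located minimum, unless something else is named. The calculation finds a 26.2 kcal/mol barrier at ωB97M-V/def2-TZVP//B3LYP-D3(BJ)/def2-SVP in the gas phase, in electronic energy, above the reactant at its lowest located minimum. The blind forecast of 22.0 kcal/mol for the barrier in electronic energy above the reactant at its lowest located minimum at ωB97M-V/def2-TZVP//B3LYP-D3(BJ)/def2-SVP in the gas phase proved 4.2 kcal/mol too low.

Does the kind of energy move that number? With zero-point energy the saddle point stands at a 25.6 kcal/mol barrier at ωB97M-V/def2-TZVP//B3LYP-D3(BJ)/def2-SVP in the gas phase, in electronic energy with zero-point energy, above the reactant at its lowest located minimum. Next comes a 25.2 kcal/mol barrier at ωB97M-V/def2-TZVP//B3LYP-D3(BJ)/def2-SVP in the gas phase, in enthalpy, above the reactant at its lowest located minimum. The free energy of activation is the free energy of the saddle point minus that of the reactant, the quantity that governs the rate of the step. The harmonic treatment yields a 26.7 kcal/mol barrier at ωB97M-V/def2-TZVP//B3LYP-D3(BJ)/def2-SVP in the gas phase, in free energy (harmonic, 1 atm), above the reactant at its lowest located minimum. Treating the soft modes differently yields a 26.3 kcal/mol barrier at ωB97M-V/def2-TZVP//B3LYP-D3(BJ)/def2-SVP in the gas phase, in free energy (low modes after Grimme, 1 atm), above the reactant at its lowest located minimum. The other standard state brings a 26.7 kcal/mol barrier at ωB97M-V/def2-TZVP//B3LYP-D3(BJ)/def2-SVP in the gas phase, in free energy (harmonic, 1 M), above the reactant at its lowest located minimum.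

Does the method matter once the geometries are kept? With the saddle point and the minima on both sides kept as optimised at B3LYP-D3(BJ)/def2-SVP, the barrier in electronic energy above the reactant at its lowest located minimum in the gas phase comes to 17.8 kcal/mol at B3LYP-D3(BJ)/def2-SVP, 17.0 kcal/mol at B3LYP-D3(BJ)/6-31G(d), 24.9 kcal/mol at M06-2X/6-311+G(d,p), 26.2 kcal/mol at ωB97X-D/def2-TZVP and 26.2 kcal/mol at ωB97M-V/def2-TZVP. With B3LYP-D3(BJ)/def2-SVP as the reference, M06-2X/6-311+G(d,p)//B3LYP-D3(BJ)/def2-SVP gives a barrier, counted from the reactant at its lowest located minimum, that is 7.1 kcal/mol higher, in electronic energy in the gas phase.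

What does a surrounding medium change? At B3LYP-D3(BJ)/def2-SVP, in electronic energy, the SMD (solvation model based on density) continuum model of acetonitrile in place of the gas phase lowers the barrier, counted from the reactant at its lowest located minimum, by 1.2 kcal/mol.

Where does the step lead? The step shows a reaction energy of 1.2 kcal/mol at ωB97M-V/def2-TZVP//B3LYP-D3(BJ)/def2-SVP in the gas phase, in electronic energy, between the minima at the two ends of the path. The blind forecast of -4.0 kcal/mol for the reaction energy in electronic energy between the reactant and the product, each at its lowest located minimum at ωB97M-V/def2-TZVP//B3LYP-D3(BJ)/def2-SVP in the gas phase proved 4.2 kcal/mol too low.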